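Which bonds change in this propargyl sulfinate, and how far does its barrier depend on the kind of calculation?

Let us take it from the structures, with the reacting atoms labelled: `COC(=O)c1ccc([S@:1](=O)[O:4][CH2:5][C:8]#[CH:7])cc1>>COC(=O)c1ccc([S:1](=O)([CH:7]=[C:8]=[CH2:5])=[O:4])cc1`. The step drawn here, read from left to right, is a [2,3] rearrangement of a propargyl sulfinate to an allenyl sulfone.

Begin at sulfur. In the reactant S1 carries three groups: an unlabelled oxygen bound by a double bond, a benzene ring, and O4, bound by a single bond. The benzene ring has a methyl ester at the position para to S1, and S1 is drawn with a defined configuration. O4 is bonded to the methylene carbon C5, which bears two hydrogens. C5 is joined to C8, and C8 is joined by a triple bond to the chain end C7, which bears one hydrogen. S1 and C7 stand at the two ends of this chain, with O4, C5 and C8 between them.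

In the step, C7-S1 forms as a new bond and C5-O4 breaks. In the same step O4-S1 rises to a double bond, C8-C5 rises to a double bond, and C7-C8 drops from a triple bond to a double bond. At the saddle point S1, O4, C5, C8 and C7 form a ring of five atoms. The product is a sulfone: S1 now bears two doubly bonded oxygens, the benzene ring and C7, and C7 carries its one hydrogen at the end of a new allene that ends in the methylene C5.

Barriers from the reactant at its lowest located minimum, in electronic energy, in the gas phase, on geometries optimised at B3LYP-D3(BJ)/def2-SVP. -2.5 kcal/mol: by so much this step's barrier moves from M06-2X/def2-TZVP, 30.6 kcal/mol, to ωB97M-V/def2-TZVP, 28.1 kcal/mol. Among the 85 steps of its class computed alike the median move is -2.7 kcal/mol; between -3.8 kcal/mol and -1.9 kcal/mol lie eight of ten: this step lies inside that span. For a next step computed alike expect the barrier at ωB97M-V/def2-TZVP within 1.1 kcal/mol of its barrier at M06-2X/def2-TZVP plus the class's median: the sum lay that near in eight of ten or more of the steps counted. Taken as it is, this step's barrier at M06-2X/def2-TZVP misses the one at ωB97M-V/def2-TZVP by 2.5 kcal/mol; after the median is added the sum, 27.9 kcal/mol, stands 0.2 kcal/mol away, within the allowance. The 85 steps counted include this step.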